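`C[C:4]1=[C:7](c2ccncc2)[CH2:8][C:2](=O)[O:6][CH2:1]1>>C[C:4]([C:7](c1ccncc1)=[CH2:8])=[CH2:1].O=[C:2]=[O:6]`

`C[C:4]1=[C:7](F)[CH2:8][C:2](=O)[O:6][CH2:1]1>>C[C:4]([C:7](F)=[CH2:8])=[CH2:1].O=[C:2]=[O:6]`

The two reactions drawn here belong to one class: read from left to right, each is a retro-hetero-Diels-Alder loss of carbon dioxide from a 3,6-dihydro-2-pyranone to a diene.

One group separates the two drawings: the 4-pyridyl member carries a pyridine ring on C7, joined through the ring carbon across from the nitrogen, and the fluoro member carries a fluorine atom on that same carbon. Everything else is common to both. Each starting material is a six-membered ring made of C1, C4, C7, C8, C2 and O6. C4 bears a methyl group and is double-bonded to C7. C8 is a ring methylene between C7 and the carbonyl carbon C2, and C1 is another ring methylene between C4 and the ring oxygen O6.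

In both reactions two ring bonds break, C8-C2 and C1-O6, and no two atoms that were apart become joined. O6-C2 rises to a double bond. C8-C7 and C4-C1 each rise to a double bond, and C7-C4 drops to a single bond. The changed group sits on C7, an atom of neither breaking bond, right next to C8, which loses its bond to C2. The products are carbon dioxide, made of C2, O6 and the carbonyl oxygen, and a diene running C1, C4, C7, C8, with the pyridine ring or the fluorine atom still on C7.

All barriers here are electronic energies in the gas phase; the energies at both levels rest on the geometries optimised at B3LYP-D3(BJ)/def2-SVP; for either member a barrier is the height above the reactant at its lowest located minimum; a gap is called only where it is larger than 1.0 kcal/mol.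

At B3LYP-D3(BJ)/def2-SVP the calculation gives 39.2 kcal/mol for the 4-pyridyl member and 38.5 kcal/mol for the fluoro member: 0.7 kcal/mol apart, and so too close to call.

At ωB97M-V/def2-TZVP one finds a barrier of 45.2 kcal/mol for the 4-pyridyl member and of 43.4 kcal/mol for the fluoro member; between the two lies a gap of 1.8 kcal/mol, the fluoro member being the lower.

Between B3LYP-D3(BJ)/def2-SVP and ωB97M-V/def2-TZVP the two barriers move by +6.0 kcal/mol (the 4-pyridyl member) and +4.9 kcal/mol (the fluoro member); the gap, the fluoro member's barrier less the 4-pyridyl member's, goes from -0.7 kcal/mol to -1.8 kcal/mol: a move of 1.1 kcal/mol.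

For the 387 pairs counted in this class, which 306 reactions make up, the sizes of the moves have these medians: 5.7 kcal/mol for a barrier, 0.6 kcal/mol for a gap; for eight of ten gaps the move is 1.3 kcal/mol or less; where the gap is called at B3LYP-D3(BJ)/def2-SVP, in 267 pairs, the order holds at ωB97M-V/def2-TZVP in 226, turns in none and is too close to call in 41; this pair is one of those counted.

Where a further pair of the class comes in, carry the gap over from B3LYP-D3(BJ)/def2-SVP to ωB97M-V/def2-TZVP unchanged and allow 1.3 kcal/mol, which covers eight cases of ten; a barrier by itself moves by 5.7 kcal/mol in the median, at least twice as far as a gap (0.6 kcal/mol); these numbers leave aside how near either level comes to the truth.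

With 1.1 kcal/mol, the move of this pair's gap lies within the 1.3 kcal/mol that eight of ten keep; at B3LYP-D3(BJ)/def2-SVP the two are too close to call; at ωB97M-V/def2-TZVP the fluoro member has the lower barrier.

How often such an estimate holds was counted on some computed cases of the class; for further cases it may hold less often.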